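`o1[cH:6][cH:5][cH:4][cH:2]1.O=C/[CH:8]=[CH:1]/c1ccco1>>O=C[C@@H:8]1[C@H:6]2O[C@H:2]([CH:4]=[CH:5]2)[C@H:1]1c1ccco1`

`o1[cH:6][cH:5][cH:4][cH:2]1.O=C/[CH:8]=[CH:1]/C(F)(F)F>>O=C[C@H:8]1[C@@H:6]2O[C@@H:2]([CH:4]=[CH:5]2)[C@@H:1]1C(F)(F)F`

The two reactions drawn here belong to one class: read from left to right, each is a Diels-Alder reaction.

The diene is the same in both: in the 2-furyl member and in the trifluoromethyl member it is furan, a five-membered ring in which the oxygen is bonded to C6 and C2, with C5 and C4 between those two carbons. The partner is also the same except for one group: it is an aldehyde whose formyl group stands on C8 of the double bond C8-C1. In both reactions two bonds form, C6-C8 and C2-C1, and no bond breaks as drawn. C8-C1 drops to a single bond, as do C6-C5 and C4-C2, while C5-C4 rises to a double bond. The one group that is changed stands on C1, an atom that gains a bond, and C1 is next to C8. The 2-furyl member carries there a second furan ring, joined through a carbon beside its ring oxygen; the trifluoromethyl member carries a carbon bearing three fluorine atoms. Each product is bicyclic: a six-membered carbon ring of C8, C6, C5, C4, C2 and C1, with the oxygen bridging C6 and C2, the double bond at C5-C4, and the formyl group on C8.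

The numbers compared are electronic energies at B3LYP-D3(BJ)/def2-SVP; the two barriers have the same kind of zero: the separated molecules; one set of geometries, from the gas phase, serves both media; gaps of 1.0 kcal/mol or less are left uncalled. In the gas phase, the 2-furyl member has a barrier of 20.0 kcal/mol and the trifluoromethyl member one of 10.0 kcal/mol: the two lie 10.0 kcal/mol apart, and the trifluoromethyl member has the lower barrier. The 2-furyl member's barrier stands at 20.3 kcal/mol and the trifluoromethyl member's at 9.8 kcal/mol in a conductor-like polarizable continuum model of toluene; the gap is 10.5 kcal/mol, and the lower barrier is the trifluoromethyl member's. The barriers move by +0.3 kcal/mol for the 2-furyl member and by -0.2 kcal/mol for the trifluoromethyl member between the gas phase and the conductor-like model of toluene; taken as the trifluoromethyl member's barrier less the 2-furyl member's, the gap is -10.0 kcal/mol in the gas phase and -10.5 kcal/mol in the conductor-like model of toluene, a move of 0.5 kcal/mol. Over 3,493 counted pairs, made of 3,736 reactions of this class, a gap moves by 0.2 kcal/mol in the median where a barrier moves by 0.4 kcal/mol (sizes alone), and by 0.5 kcal/mol or less in eight pairs of ten; among the 2,041 pairs with a called gap in the gas phase the order is the same in the conductor-like model of toluene for 1,891, the other way round for none and too close to call for 150; this pair is one of those counted. With a further pair of the class in view, carry the gap over from the gas phase to the conductor-like model of toluene unchanged and allow 0.5 kcal/mol, which covers eight cases of ten; a barrier by itself moves by 0.4 kcal/mol in the median, at least twice as far as a gap (0.2 kcal/mol); these numbers are on the change of medium alone, not on how true the continuum model is. For this pair the gap's move is 0.5 kcal/mol: within the 0.5 kcal/mol that covers eight cases of ten; and the order stands: the lower barrier is the trifluoromethyl member's in the gas phase and in the conductor-like model of toluene.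

How often such an estimate holds was counted on some computed cases of the class; for further cases it may hold less often.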